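Read off `COC[C@H:3]([CH:7]=[CH2:1])[O:2][C:6](OC)=[CH2:9]`, the reacting atoms make a chain: C1, C7, C3, O2, C6, C9. C3 carries a methoxymethyl group and the vinyl group made of C7 and C1. O2 joins C3 to C6, and C6 bears a methoxy group as well as the terminal methylene C9. Both ends of the chain, C1 and C9, are methylene carbons of double bonds.

Which bonds must change to reach `COC/[CH:3]=[CH:7]/[CH2:1][CH2:9][C:6](OC)=[O:2]`? C9-C1 forms and O2-C3 breaks. C6-O2 rises to a double bond, giving the carbonyl of a methyl ester, and C3-C7 rises to a double bond. C9-C6 drops to a single bond, and C7-C1 drops to a single bond. All of this happens in the same step.

What shape does the saddle point take? The reacting atoms form a ring of six atoms there, a chair. This geometry, like the minima on both sides of it, was optimised at B3LYP-D3(BJ)/def2-SVP in the gas phase; every other level named below is a single point on those structures.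

How high is the climb, and what does the step give back? A word on convention comes in here: what follows is electronic energy at B3LYP-D3(BJ)/def2-SVP in the gas phase wherever nothing else is named, with each barrier counted from the reactant at its lowest located minimum. The optimisation's own level yields a barrier in electronic energy above the reactant at its lowest located minimum at B3LYP-D3(BJ)/def2-SVP in the gas phase that comes to 17.3 kcal/mol. For the change from ketene acetal to ester it yields a -38.0 kcal/mol reaction energy in electronic energy between the separate, relaxed molecules of the two sides at B3LYP-D3(BJ)/def2-SVP in the gas phase.

What happens to the number when the basis set is exchanged and the dispersion term kept? The single points return a barrier in electronic energy above the reactant at its lowest located minimum at B3LYP-D3(BJ)/6-31G(d)//B3LYP-D3(BJ)/def2-SVP in the gas phase that comes to 16.0 kcal/mol. Against the starting value, in electronic energy in the gas phase, the change from B3LYP-D3(BJ)/def2-SVP to B3LYP-D3(BJ)/6-31G(d)//B3LYP-D3(BJ)/def2-SVP lowers the barrier, counted from the reactant at its lowest located minimum, by 1.3 kcal/mol.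

And with the dispersion term left off as well? Here the calculation finds a barrier in electronic energy above the reactant at its lowest located minimum at B3LYP/6-31G(d)//B3LYP-D3(BJ)/def2-SVP in the gas phase that comes to 18.0 kcal/mol. Set beside the geometry's own level, in electronic energy in the gas phase, the change from B3LYP-D3(BJ)/def2-SVP to B3LYP/6-31G(d)//B3LYP-D3(BJ)/def2-SVP moves the barrier, counted from the reactant at its lowest located minimum, by 0.7 kcal/mol, which counts as about the same.

What do the two remaining levels say, each with the basis set of the optimisation? One of them has a barrier in electronic energy above the reactant at its lowest located minimum at PBE0-D3(BJ)/def2-SVP//B3LYP-D3(BJ)/def2-SVP in the gas phase that comes to 19.8 kcal/mol, along with a -39.6 kcal/mol reaction energy in electronic energy between the separate, relaxed molecules of the two sides at PBE0-D3(BJ)/def2-SVP//B3LYP-D3(BJ)/def2-SVP in the gas phase. As for the difference, in electronic energy in the gas phase, the change from B3LYP-D3(BJ)/def2-SVP to PBE0-D3(BJ)/def2-SVP//B3LYP-D3(BJ)/def2-SVP raises the barrier, counted from the reactant at its lowest located minimum, by 2.5 kcal/mol.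

The other has a barrier in electronic energy above the reactant at its lowest located minimum at ωB97X-D/def2-SVP//B3LYP-D3(BJ)/def2-SVP in the gas phase that comes to 23.6 kcal/mol, along with a -39.7 kcal/mol reaction energy in electronic energy between the separate, relaxed molecules of the two sides at ωB97X-D/def2-SVP//B3LYP-D3(BJ)/def2-SVP in the gas phase. For this pair of levels, in electronic energy in the gas phase, the change from B3LYP-D3(BJ)/def2-SVP to ωB97X-D/def2-SVP//B3LYP-D3(BJ)/def2-SVP raises the barrier, counted from the reactant at its lowest located minimum, by 6.3 kcal/mol.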